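`C[C:5]1=[C:8](O)C[N:6](C)[C:7]1=[O:1]`

Student: How much does the barrier of this ring contraction move when the level of theory is changed?

Tutor: Begin with the bonds. N6-C8 forms and N6-C7 breaks. In the reactant `C[C:5]1=[C:8](O)C[N:6](C)[C:7]1=[O:1]` the nitrogen N6 is part of a five-membered ring, where it is bonded to the carbonyl carbon C7 and to a methylene group. C7 is bonded to C5, and C5 is joined to C8 by a double bond; C8 carries the hydroxyl group and is bonded to the same methylene group. In the product `C[C:5](=[C:7]=[O:1])[C:8]1(O)C[N:6]1C` N6 has let go of C7 and sits on C8, so N6, C8 and the methylene carbon make a three-membered ring. C8-C5 drops to a single bond, and C7-C5 rises to a double bond. C7 now hangs outside the ring with two double bonds, one to C5 and one to O1. At the saddle point the reacting atoms N6, C7, C5 and C8 form a ring of four atoms.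

Two things are open. How high is the climb to that saddle point? And what do the other levels give on the same set of structures?

To speak of energies we need a convention: the level is B3LYP-D3(BJ)/def2-SVP in the gas phase and the energies are given in electronic energy, unless something else is named; a barrier is counted from the minimum at the reactant end of the path.

With the saddle point and both minima optimised there, the calculation gives a barrier of 76.6 kcal/mol in electronic energy above the minimum at the reactant end of the path at B3LYP-D3(BJ)/def2-SVP in the gas phase.

Now the other levels, each as single points on those structures. Leaving out the dispersion term, the calculation gives a barrier of 76.7 kcal/mol in electronic energy above the minimum at the reactant end of the path at B3LYP/def2-SVP//B3LYP-D3(BJ)/def2-SVP in the gas phase. Next, the calculation gives a barrier of 76.3 kcal/mol in electronic energy above the minimum at the reactant end of the path at M06-2X/def2-TZVP//B3LYP-D3(BJ)/def2-SVP in the gas phase.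

The reaction energies go in the same order. The geometry's own level gives a reaction energy of 58.4 kcal/mol in electronic energy between the minima at the two ends of the path at B3LYP-D3(BJ)/def2-SVP in the gas phase. Then comes a reaction energy of 57.9 kcal/mol in electronic energy between the minima at the two ends of the path at B3LYP/def2-SVP//B3LYP-D3(BJ)/def2-SVP in the gas phase. Then comes a reaction energy of 52.7 kcal/mol in electronic energy between the minima at the two ends of the path at M06-2X/def2-TZVP//B3LYP-D3(BJ)/def2-SVP in the gas phase.

That leaves your question, the shifts of the barrier. In electronic energy in the gas phase, the change from B3LYP-D3(BJ)/def2-SVP to B3LYP/def2-SVP//B3LYP-D3(BJ)/def2-SVP moves the barrier, counted from the minimum at the reactant end of the path, by 0.1 kcal/mol, which counts as about the same. In electronic energy in the gas phase, the change from B3LYP-D3(BJ)/def2-SVP to M06-2X/def2-TZVP//B3LYP-D3(BJ)/def2-SVP moves the barrier, counted from the minimum at the reactant end of the path, by 0.3 kcal/mol, which counts as about the same.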